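`C[C:6](C)=[S+:8][O-:5].C[C:7]#[C:1]c1cccc(Cl)c1`

Look at what sits on the reacting atoms. In the sulfur partner, carbon C6 carries two methyl groups and a double bond to S8, and S8, with a formal positive charge, is bonded to O5, which has a formal negative charge. The alkyne is unsymmetrical: C7 carries a methyl group, while C1 carries a phenyl ring with a chlorine in the meta position. Here is the step as drawn: `C[C:6](C)=[S+:8][O-:5].C[C:7]#[C:1]c1cccc(Cl)c1>>C[C:6]1(C)[S:8][O:5][C:7](C)=[C:1]1c1cccc(Cl)c1`

As drawn, from left to right, this step is a 1,3-dipolar cycloaddition of a sulfine (a thiocarbonyl oxide) to an alkyne.

Reading the drawing, two new bonds form, C6-C1 and O5-C7. C6-S8 drops to a single bond, and the triple bond C1-C7 ends up as a double bond inside a ring of five atoms. The aryl-bearing carbon thus ends up next to the carbon with the two methyl groups. For anyone planning this step, the open questions are plain. How high is the saddle point above the two starting molecules? How far does that number differ from level to level? And what reaction energy goes with it?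

The saddle point and the minima on both sides were optimised at B3LYP-D3(BJ)/def2-SVP, and every other level is a single point on those structures. The level is B3LYP-D3(BJ)/def2-SVP in the gas phase and the energies are given in electronic energy, unless something else is named; a barrier is counted from the separated molecules.

The calculation starts from a barrier of 12.3 kcal/mol in electronic energy above the separated molecules at B3LYP-D3(BJ)/def2-SVP in the gas phase. With the basis set swapped, the result is a barrier of 12.0 kcal/mol in electronic energy above the separated molecules at B3LYP-D3(BJ)/6-31G(d)//B3LYP-D3(BJ)/def2-SVP in the gas phase. With the dispersion term left off, the saddle point comes out at a barrier of 23.9 kcal/mol in electronic energy above the separated molecules at B3LYP/def2-SVP//B3LYP-D3(BJ)/def2-SVP in the gas phase. Next in line is a barrier of 11.9 kcal/mol in electronic energy above the separated molecules at PBE0-D3(BJ)/def2-SVP//B3LYP-D3(BJ)/def2-SVP in the gas phase. Another single point supplies a barrier of 19.4 kcal/mol in electronic energy above the separated molecules at ωB97X-D/6-311+G(d,p)//B3LYP-D3(BJ)/def2-SVP in the gas phase. The last of the set is a barrier of 22.5 kcal/mol in electronic energy above the separated molecules at ωB97M-V/def2-TZVP//B3LYP-D3(BJ)/def2-SVP in the gas phase.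

Now the closed ring. For the product, the calculation has a reaction energy in electronic energy between the separate, relaxed molecules of the two sides at B3LYP-D3(BJ)/def2-SVP in the gas phase that comes to -56.1 kcal/mol. The swapped basis set gives a reaction energy in electronic energy between the separate, relaxed molecules of the two sides at B3LYP-D3(BJ)/6-31G(d)//B3LYP-D3(BJ)/def2-SVP in the gas phase that comes to -55.4 kcal/mol. Leaving off the dispersion term brings a reaction energy in electronic energy between the separate, relaxed molecules of the two sides at B3LYP/def2-SVP//B3LYP-D3(BJ)/def2-SVP in the gas phase that comes to -44.9 kcal/mol. Next stands a reaction energy in electronic energy between the separate, relaxed molecules of the two sides at PBE0-D3(BJ)/def2-SVP//B3LYP-D3(BJ)/def2-SVP in the gas phase that comes to -62.8 kcal/mol. Then comes a reaction energy in electronic energy between the separate, relaxed molecules of the two sides at ωB97X-D/6-311+G(d,p)//B3LYP-D3(BJ)/def2-SVP in the gas phase that comes to -54.7 kcal/mol. The set closes with a reaction energy in electronic energy between the separate, relaxed molecules of the two sides at ωB97M-V/def2-TZVP//B3LYP-D3(BJ)/def2-SVP in the gas phase that comes to -47.1 kcal/mol.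

Back to the barrier, this time as shifts from the level of the geometry, taken in the same order. We begin with the basis set: in electronic energy in the gas phase, the change from B3LYP-D3(BJ)/def2-SVP to B3LYP-D3(BJ)/6-31G(d)//B3LYP-D3(BJ)/def2-SVP moves the barrier, counted from the separated molecules, by 0.2 kcal/mol, which counts as about the same. The dispersion term comes next, and at B3LYP-D3(BJ)/def2-SVP, in electronic energy, the D3(BJ) dispersion term lowers the barrier, counted from the separated molecules, by 11.6 kcal/mol. On to the third entry, where in electronic energy in the gas phase, the change from B3LYP-D3(BJ)/def2-SVP to PBE0-D3(BJ)/def2-SVP//B3LYP-D3(BJ)/def2-SVP moves the barrier, counted from the separated molecules, by 0.4 kcal/mol, which counts as about the same. For the fourth entry, in electronic energy in the gas phase, the change from B3LYP-D3(BJ)/def2-SVP to ωB97X-D/6-311+G(d,p)//B3LYP-D3(BJ)/def2-SVP raises the barrier, counted from the separated molecules, by 7.2 kcal/mol. And for the final entry, in electronic energy in the gas phase, the change from B3LYP-D3(BJ)/def2-SVP to ωB97M-V/def2-TZVP//B3LYP-D3(BJ)/def2-SVP raises the barrier, counted from the separated molecules, by 10.2 kcal/mol.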